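`C/[N:7]=[CH:1]/[O:9][c:2]1ccccn1`

C2-N7 has to be made and C2-O9 has to be broken in `C/[N:7]=[CH:1]/[O:9][c:2]1ccccn1>>C[N:7]([CH:1]=[O:9])[c:2]1ccccn1`. The step drawn here, read from left to right, is a Chapman rearrangement.

Notes for later, starting with the reactant. It is an imidate built on a pyridine ring, and the reacting atoms form a chain: N7, C1, O9, C2. N7 carries a methyl group and a double bond to C1. C1 carries one hydrogen, and its single bond goes to O9. O9 is the bridge, bonded to C1 on one side and to C2 on the other. C2 is a carbon of the six-membered pyridine ring and sits directly next to the ring nitrogen. That ring nitrogen has no label, and no bond of the ring is among the changes. In the reactant, N7 and C2 are unbonded, three bonds apart along the chain through C1 and O9.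

Four bonds change, all among these four atoms. C2-N7 forms and C2-O9 breaks. C1-N7 drops to a single bond and O9-C1 rises to a double bond. C1 stays bonded to both N7 and O9 throughout, and those two bonds simply swap their orders. The methyl group stays on N7, the hydrogen stays on C1, and no atom enters or leaves, so reactant and product are isomers.

The product is a formamide. New in it are the bond from C2 to N7 and the double bond from C1 to O9. N7 now bears the methyl group, the formyl carbon C1 and the pyridine ring, while O9 is bonded to C1 alone.

The geometries come from B3LYP-D3(BJ)/def2-SVP; the barriers, electronic energies in the gas phase, count from the reactant at its lowest located minimum. At B3LYP/def2-SVP this step's barrier is 40.4 kcal/mol, at B3LYP-D3(BJ)/def2-SVP 40.0 kcal/mol: a move by -0.4 kcal/mol. That move has a median of -0.3 kcal/mol in its class (102 steps computed alike) and runs from -1.2 kcal/mol to +0.2 kcal/mol in eight of ten: this step lies inside that span. A small median move, -0.3 kcal/mol: on a next step of this class computed alike allow for 0.9 kcal/mol around the barrier at B3LYP/def2-SVP with the median added: so near the sum came to the barrier at B3LYP-D3(BJ)/def2-SVP in eight of ten or more of these steps. Held against this step: the sum, 40.1 kcal/mol, lies 0.1 kcal/mol from the barrier at B3LYP-D3(BJ)/def2-SVP, 40.0 kcal/mol: inside the allowance.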